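We stand at the reactant end of the path, with every bond as the left side of the board draws it, and the whole step written out in one line: `COC(=O)C[C:5]#[N+:7][S-:2].[CH2:3]=[O:8]>>COC(=O)C[C:5]1=[N:7][S:2][O:8][CH2:3]1`. Take the partner with the ester group. A methylene carbon joins that group to C5, C5 is triply bonded to N7, and N7 is bonded to S2. The formal charges sit on this chain: plus on N7, minus on S2. The other partner holds just two heavy atoms, C3 and O8, joined by a double bond.

As drawn, from left to right, this step is a 1,3-dipolar cycloaddition of a nitrile sulfide to a carbonyl group. This way round is one of two ways in which these two partners could add; calculation alone does not settle which way such partners take in an experiment.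

Now the right side. The molecule there holds a five-membered ring and carries no formal charges. Its atoms run from C5 to N7, on to S2, on to O8, on to C3 and back to C5. The ester group and its methylene carbon hang on C5 on both sides of the arrow, drawn alike. Two bonds form: C5-C3 and S2-O8. C5-N7 is drawn triple on the left and double on the right, and C3-O8 drops to a single bond.

To follow these bonds we need a measure of them: the bond orders are of Wiberg's kind, in the IAO basis. For the heights along the path, energies are given in electronic energy at B3LYP-D3(BJ)/def2-SVP in the gas phase and a barrier is counted from the complex of the two partners, unless something else is named.

We look at C5-C3 and S2-O8, the two bonds that close the ring. At 3% of the stretch of the path in which the bonds change, the electronic energy at B3LYP-D3(BJ)/def2-SVP in the gas phase is 10.5 kcal/mol above the complex of the two partners, with C5-C3 at 2.53 Å (bond order 0.07), S2-O8 at 2.86 Å (0.05).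

Where does the transition state lie? The transition state comes at 43% of the stretch of the path in which the bonds change. How high does it stand? The calculation gives an 18.0 kcal/mol barrier above the complex of the two partners, in electronic energy at B3LYP-D3(BJ)/def2-SVP in the gas phase. Beside it stands a 20.5 kcal/mol barrier above the complex of the two partners, in electronic energy at ωB97M-V/def2-TZVP//B3LYP-D3(BJ)/def2-SVP in the gas phase. Is this transition state early or late? Early or late is judged here by the bond orders: on average the two forming bonds have come 36% of their way at the transition state (early under 40%, late over 60%), which makes it early; the place on the way, in per cent of the stretch, is a second measure. The path runs in one stage.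

Our eyes return to C5-C3 and S2-O8. At 51% of the stretch of the path in which the bonds change, the electronic energy at B3LYP-D3(BJ)/def2-SVP in the gas phase is 16.8 kcal/mol above the complex of the two partners, with C5-C3 at 1.84 Å (bond order 0.59), S2-O8 at 2.48 Å (0.35). The path goes on beyond the point at 51% of that stretch: the energy there is still 29.7 kcal/mol above the minimum at the product end of the path. For this step the calculation finds a reaction energy of -12.9 kcal/mol between the minima at the two ends of the path, in electronic energy at B3LYP-D3(BJ)/def2-SVP in the gas phase. This step's reaction energy is better taken from ωB97M-V/def2-TZVP, which on the same geometries gives -26.3 kcal/mol.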